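Read from left to right, `C[C@@:5]1(c2ccoc2)[CH:4]=[CH:8][C:3]1=O>>C/[C:5](c1ccoc1)=[CH:4]/[CH:8]=[C:3]=O` asks for one broken bond, C3-C5, and for no new one. C3-C8 rises to a double bond. C4-C5 rises to a double bond. C8-C4 drops to a single bond. The four-membered ring of the reactant is gone in the product, and the methyl group and the furan ring stay on the carbon that bore them, now part of an open chain.

As drawn, from left to right, this step is an electrocyclic ring opening of a cyclobutenone to a vinylketene.

What does this step cost? One saddle point carries several barriers, each correct in its own terms. So which kind of energy is being quoted, and from which starting point is it counted? Unless something else is named, an energy here is an electronic energy at ωB97M-V/def2-TZVP on geometries from B3LYP-D3(BJ)/def2-SVP in the gas phase, and a barrier is counted from the reactant at its lowest located minimum. On that footing, the step faces a barrier in electronic energy above the reactant at its lowest located minimum at ωB97M-V/def2-TZVP//B3LYP-D3(BJ)/def2-SVP in the gas phase that comes to 29.0 kcal/mol.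

What happens to this figure once the vibrations of the molecule enter? Zero-point energy is the energy of vibration that a molecule keeps even in its lowest vibrational state. With this term included, the step shows a barrier in electronic energy with zero-point energy above the reactant at its lowest located minimum at ωB97M-V/def2-TZVP//B3LYP-D3(BJ)/def2-SVP in the gas phase that comes to 27.2 kcal/mol. Going from electronic energy to electronic energy with zero-point energy at B3LYP-D3(BJ)/def2-SVP in the gas phase lowers the barrier, counted from the reactant at its lowest located minimum, by 1.8 kcal/mol.

Where does enthalpy place the same saddle point? The calculation arrives at a barrier in enthalpy above the reactant at its lowest located minimum at ωB97M-V/def2-TZVP//B3LYP-D3(BJ)/def2-SVP in the gas phase that comes to 27.3 kcal/mol. Going from electronic energy to enthalpy at B3LYP-D3(BJ)/def2-SVP in the gas phase lowers the barrier, counted from the reactant at its lowest located minimum, by 1.7 kcal/mol.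

And free energy? In the harmonic treatment the step has a barrier in free energy (harmonic, 1 atm) above the reactant at its lowest located minimum at ωB97M-V/def2-TZVP//B3LYP-D3(BJ)/def2-SVP in the gas phase that comes to 27.0 kcal/mol. Going from electronic energy to free energy (harmonic, 1 atm) at B3LYP-D3(BJ)/def2-SVP in the gas phase lowers the barrier, counted from the reactant at its lowest located minimum, by 2.0 kcal/mol.

Does the treatment of the low modes move that number? With the low modes handled after Grimme, the computed value is a barrier in free energy (low modes after Grimme, 1 atm) above the reactant at its lowest located minimum at ωB97M-V/def2-TZVP//B3LYP-D3(BJ)/def2-SVP in the gas phase that comes to 27.0 kcal/mol.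

What remains is the standard state. Under the other standard state the harmonic treatment gives a barrier in free energy (harmonic, 1 M) above the reactant at its lowest located minimum at ωB97M-V/def2-TZVP//B3LYP-D3(BJ)/def2-SVP in the gas phase that comes to 27.0 kcal/mol. The treatment after Grimme gives a barrier in free energy (low modes after Grimme, 1 M) above the reactant at its lowest located minimum at ωB97M-V/def2-TZVP//B3LYP-D3(BJ)/def2-SVP in the gas phase that comes to 27.0 kcal/mol.

From where is the climb counted? So far the count has started at the reactant in its lowest minimum. The minimum at the reactant end of the path is a starting point of its own. Counted from there, the step has a barrier in electronic energy above the minimum at the reactant end of the path at ωB97M-V/def2-TZVP//B3LYP-D3(BJ)/def2-SVP in the gas phase that comes to 29.0 kcal/mol.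

Where does the step lead?

The opening ends with a reaction energy in electronic energy between the minima at the two ends of the path at ωB97M-V/def2-TZVP//B3LYP-D3(BJ)/def2-SVP in the gas phase that comes to -3.4 kcal/mol.

The geometry calculation gives a reaction energy in electronic energy between the minima at the two ends of the path at B3LYP-D3(BJ)/def2-SVP in the gas phase that comes to -7.5 kcal/mol.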